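Let us put the two partners on the board: `C[C:9](=[O:1])[C:4](c1ccccn1)=[C:5]=[O:10]` and `[CH2:2]=[O:6]`. O1 is the carbonyl oxygen on C9, which also bears a methyl group. C9 is joined to C4, and C4 is joined to the ketene carbon C5, which carries O10. The 2-pyridyl ring sits on C4. The whole step, drawn out, is `C[C:9](=[O:1])[C:4](c1ccccn1)=[C:5]=[O:10].[CH2:2]=[O:6]>>C[C:9]1=[C:4](c2ccccn2)[C:5](=[O:10])[O:6][CH2:2][O:1]1`. O1-C2 forms and C5-O6 forms, closing a ring through formaldehyde. In the drawn product, C9-C4 rises to a double bond, while O1-C9, C4-C5 and C2-O6 each drop to a single bond.

C4 gains no new bond of its own, but it stands next to C5, which does. Now we make one change on C4 and leave everything else alone: `C[C:9](=[O:1])[C:4](C1OCCO1)=[C:5]=[O:10]` carries a 1,3-dioxolan-2-yl group there.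

What should that change do? The forecaster reasoned that the barrier would depend mainly on the electrophilicity of C5 and on the stabilization the reactant would give up on the way to the transition state. It expected the saturated 1,3-dioxolan-2-yl group to pull density away from C4 and sharpen C5. It reasoned that this group would give the reactant no extra delocalization to surrender. The forecaster pictured the 2-pyridyl ring as conjugating with the ketene and stabilizing the reactant. It thought that part of this conjugation would be disrupted at the transition state. The forecaster concluded that the 1,3-dioxolan-2-yl member would have the lower barrier, and it guessed a size for the gap.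

Unless something else is named, an energy here is an electronic energy at ωB97M-V/def2-TZVP on geometries from B3LYP-D3(BJ)/def2-SVP in the gas phase, and a barrier is counted from the separated molecules. On the direction of the effect, the blind forecast that the 1,3-dioxolan-2-yl member would have the lower barrier holds: the barrier in electronic energy above the separated molecules at ωB97M-V/def2-TZVP//B3LYP-D3(BJ)/def2-SVP in the gas phase for the 2-pyridyl member, 8.1 kcal/mol, is higher than that for the 1,3-dioxolan-2-yl member, 5.7 kcal/mol. The blind forecast of 2.0 kcal/mol for the gap by which the 1,3-dioxolan-2-yl member would lie below the other, both barriers taken in electronic energy above the separated molecules at ωB97M-V/def2-TZVP//B3LYP-D3(BJ)/def2-SVP in the gas phase, came out 0.4 kcal/mol too small, which counts as a hit. Side by side, the barrier in electronic energy above the separated molecules at ωB97M-V/def2-TZVP//B3LYP-D3(BJ)/def2-SVP in the gas phase of the 2-pyridyl member lies 2.4 kcal/mol above that of the 1,3-dioxolan-2-yl member.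

Now we look at the two transition states, bond by bond. The charges are IAO charges and the bond orders are of Wiberg's kind, in the IAO basis, at B3LYP-D3(BJ)/def2-SVP. The group stands on C4, next to C5. C5-O6 is where we look now, and O1-C2 then. Take the 2-pyridyl member: at the transition state of the 2-pyridyl member, O1-C2 and C5-O6 are about equally far along. Now the 1,3-dioxolan-2-yl member: O1-C2 and C5-O6 are about equally far along at the transition state of the 1,3-dioxolan-2-yl member.

Where on the path do the two saddle points lie? The transition state is early in both members. And what of the charges on the four atoms of the new bonds, and the evenness of the change? The two members are about the same in the mean share of their change in bond order that the two forming bonds have made, the charge on O1, the charge on C5, the charge on C2, the charge on O6 and the synchronicity, all at the transition state.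

Where does the step end? The reaction energy in electronic energy between the separate, relaxed molecules of the two sides at ωB97M-V/def2-TZVP//B3LYP-D3(BJ)/def2-SVP in the gas phase for the 2-pyridyl member, -33.6 kcal/mol, is higher than that for the 1,3-dioxolan-2-yl member, -35.5 kcal/mol. We close with the two barriers once more, from the calculation that supplies the geometries: the barrier in electronic energy above the separated molecules at B3LYP-D3(BJ)/def2-SVP in the gas phase for the 2-pyridyl member, 4.7 kcal/mol, is higher than that for the 1,3-dioxolan-2-yl member, 0.4 kcal/mol.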